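What changes in this step, atom by atom, and what sits at the atoms that react?

Begin with the groups at the reacting atoms, in the reaction as drawn: `CCC[C:8]#[N+:2][S-:5].C[Se][CH:7]=[CH2:6]>>CCC[C:8]1=[N:2][S:5][CH2:6][C@@H:7]1[Se]C`. As drawn, from left to right, this step is a 1,3-dipolar cycloaddition of a nitrile sulfide to an alkene.

On the left, `CCC[C:8]#[N+:2][S-:5]` has a propyl chain on C8, and C8 is joined by a triple bond to N2, which bears a formal positive charge. The other neighbour of N2 is S5, which bears a formal negative charge. Its partner, `[CH2:6]=[CH:7][Se]C`, has a methylseleno group and one hydrogen on C7, and C7 is joined by a double bond to C6, a methylene end.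

On the right stands one molecule, `CCC[C:8]1=[N:2][S:5][CH2:6][C@@H:7]1[Se]C`, with a five-membered ring of C8, N2, S5, C6 and C7. Two bonds are new on this side: C8-C7 forms between the carbon with the propyl chain and the carbon with the selenium group, and S5-C6 forms between the sulfur and the methylene end. None of the drawn bonds is gone outright, and neither formal charge appears on the right. C7-C6 drops to a single bond, and C8-N2, triple on the left, stands double on the right. C7, with its methylseleno group and hydrogen, is a stereocentre in the product.

By reaction energy is meant the difference between the separate, relaxed molecules of the two sides; all energies are electronic energies in the gas phase; both levels are run on one set of geometries, from B3LYP-D3(BJ)/def2-SVP. From B3LYP/def2-SVP to B3LYP-D3(BJ)/def2-SVP this step's reaction energy goes from -35.4 kcal/mol to -45.8 kcal/mol; the shift is -10.4 kcal/mol. Among the 792 steps counted for this class, the shift has its median at -10.1 kcal/mol; -11.9 kcal/mol to -8.1 kcal/mol holds eight of ten; this step is among those counted and lies inside that span. As to a further step of the class, the reaction energy at B3LYP-D3(BJ)/def2-SVP is estimated as the one at B3LYP/def2-SVP less 10.1 kcal/mol, give or take 2.0 kcal/mol (how far that span reaches from its median); it is the shift's spread that the margin measures: how near either level comes to the true value is another matter. This step by the rule: -35.4 kcal/mol less 10.1 kcal/mol comes to -45.5 kcal/mol, against -45.8 kcal/mol at B3LYP-D3(BJ)/def2-SVP, a gap of 0.3 kcal/mol, inside the margin.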